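`CC(=O)N[c:6]1o[cH:5][cH:7][cH:4]1.COC(=O)OC[CH:2]=[O:3]`

Start with the ring of six reacting atoms at the exo saddle point: C6, C4, C7, C5, O3 and C2. What goes in, and what comes out? Here is the reaction as drawn: `CC(=O)N[c:6]1o[cH:5][cH:7][cH:4]1.COC(=O)OC[CH:2]=[O:3]>>COC(=O)OC[C@H:2]1[C@@:6]2(NC(C)=O)O[C@H:5]([CH:7]=[CH:4]2)[O:3]1`. As drawn, from left to right, this step is a hetero-Diels-Alder reaction of a diene with a heterodienophile.

Now read the structures with me. In `CC(=O)N[c:6]1o[cH:5][cH:7][cH:4]1` you have a five-membered ring with one oxygen, and C6 and C5 are the two carbons attached to that oxygen. C6 also carries the amide nitrogen, while C5 carries a hydrogen. In `COC(=O)OC[CH:2]=[O:3]` the atoms to watch are C2 and O3, the carbon and oxygen of the aldehyde group. The carbonate group stands on the neighbouring carbon of C2 and stays as drawn.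

Which bonds have to change? Two bonds form: C6-C2 is a new bond, and C5-O3 is a new bond. C2-O3 drops to a single bond. In the five-membered ring, C6-C4 and C7-C5 each drop to a single bond, and C4-C7 rises to a double bond.

The calculation located the saddle point and the minima on both sides at B3LYP-D3(BJ)/def2-SVP in the gas phase. Every other level you meet here is a single point on those geometries. So two questions are open. How high is the barrier at each level, and how far apart do those numbers stand?

Here the level is B3LYP-D3(BJ)/def2-SVP in the gas phase, energies are told in electronic energy and a barrier is measured from the separated molecules, save where something else is named. On the optimised structures you get a barrier that comes to 17.1 kcal/mol above the separated molecules, in electronic energy at B3LYP-D3(BJ)/def2-SVP in the gas phase. What do the other levels give for this same saddle point? Take the one that shares its name with the level of the geometry, which offers a barrier that comes to 21.9 kcal/mol above the separated molecules, in electronic energy at B3LYP-D3(BJ)/def2-TZVP//B3LYP-D3(BJ)/def2-SVP in the gas phase. Next comes a barrier that comes to 24.0 kcal/mol above the separated molecules, in electronic energy at B3LYP/6-31G(d)//B3LYP-D3(BJ)/def2-SVP in the gas phase. The remaining level brings a barrier that comes to 23.2 kcal/mol above the separated molecules, in electronic energy at ωB97X-D/def2-TZVP//B3LYP-D3(BJ)/def2-SVP in the gas phase.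

Now the two ends of the step. What separates the product from the two reactants? The level of the geometry gives a reaction energy that comes to -0.9 kcal/mol between the separate, relaxed molecules of the two sides, in electronic energy at B3LYP-D3(BJ)/def2-SVP in the gas phase. Next you have a reaction energy that comes to 5.8 kcal/mol between the separate, relaxed molecules of the two sides, in electronic energy at B3LYP-D3(BJ)/def2-TZVP//B3LYP-D3(BJ)/def2-SVP in the gas phase. Then comes a reaction energy that comes to 8.3 kcal/mol between the separate, relaxed molecules of the two sides, in electronic energy at B3LYP/6-31G(d)//B3LYP-D3(BJ)/def2-SVP in the gas phase. The remaining level brings a reaction energy that comes to 0.8 kcal/mol between the separate, relaxed molecules of the two sides, in electronic energy at ωB97X-D/def2-TZVP//B3LYP-D3(BJ)/def2-SVP in the gas phase.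

Back to the barrier, then. How far does each single point stand from the level of the geometry? Keep the same order as before. From B3LYP-D3(BJ)/def2-SVP to B3LYP-D3(BJ)/def2-TZVP//B3LYP-D3(BJ)/def2-SVP the barrier, counted from the separated molecules, rises by 4.8 kcal/mol; both barriers are in electronic energy in the gas phase. From B3LYP-D3(BJ)/def2-SVP to B3LYP/6-31G(d)//B3LYP-D3(BJ)/def2-SVP the barrier, counted from the separated molecules, rises by 6.9 kcal/mol; both barriers are in electronic energy in the gas phase. From B3LYP-D3(BJ)/def2-SVP to ωB97X-D/def2-TZVP//B3LYP-D3(BJ)/def2-SVP the barrier, counted from the separated molecules, rises by 6.1 kcal/mol; both barriers are in electronic energy in the gas phase. Outside that comparison, ωB97M-V/def2-TZVP, which benchmarks usually find more accurate, gives this step a reaction energy of -4.7 kcal/mol on the same geometries. In electronic energy the step is therefore downhill, not uphill.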